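I start from the bonds to be made and broken, and the atom labels for them stand in this scheme: `C[S:1]C(F)(F)F.C1CC1[C:7](=[O:8])[O:3][OH:4]>>C[S@@:1](C(F)(F)F)=[O:4].C1CC1[C:7]([OH:8])=[O:3]`. The step drawn here, read from left to right, is an oxidation of a sulfide or thiophene at sulfur by a peracid. Two bonds form, S1-O4 and H4-O8. Two bonds break, O4-H4 and O4-O3. The remaining changes sit at C7: C7-O8 drops to a single bond and O3-C7 rises to a double bond.

Now the molecules, atom by atom. The sulfide `C[S:1]C(F)(F)F` has S1 bonded to two carbons and to nothing else. One of them belongs to a methyl group, and the other belongs to a trifluoromethyl group, whose carbon holds three fluorine atoms. So the fluorines stand one atom away from S1, and none of them is bonded to the sulfur.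

The peracid `[O:8]=[C:7]([O:3][OH:4])C1CC1` is a chain of atoms running C7, O3, O4, H4. O8 is doubly bonded to C7, and C7 is also bonded to a carbon of a three-membered ring. O4 carries O3 and H4 as its two neighbours, and O3 carries C7 and O4.

On the right stand the two products. In `C[S@:1](=[O:4])C(F)(F)F`, S1 keeps its methyl group and its trifluoromethyl group and has O4 as a third neighbour, drawn with a double bond. In the carboxylic acid `[O:3]=[C:7]([OH:8])C1CC1`, the three-membered ring still sits on C7, O3 is now the doubly bonded oxygen, and O8 bears the former H4.

Read across the arrow, O4 moves from the peracid to S1, and H4 moves from O4 to O8. The two oxygens left on C7 trade places: the one drawn double in the peracid ends up carrying the hydrogen, and the one that was linked to O4 ends up doubly bonded to carbon. All of these changes belong to the same step. The methyl group, the trifluoromethyl group and the three-membered ring keep all their bonds as drawn, and no atom carries a formal charge on either side of the arrow.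

Energies are electronic, at B3LYP-D3(BJ)/def2-SVP in the gas phase, counted from the complex of the two partners; how far a bond has come means the share made of its change in Wiberg bond order between the path's two ends. 21.5 kcal/mol up to the saddle point, -32.6 kcal/mol from end to end of the path. At the saddle point S1-O4 measures 2.02 Å (bond order 0.53), H4-O8 measures 1.54 Å (bond order 0.19), O4-H4 measures 1.03 Å (bond order 0.67) and O4-O3 measures 1.91 Å (bond order 0.43). 34%: so far, on the mean, the four forming and breaking bonds have come at the saddle point; over 74 steps of the class, computed alike, the median is 26%, and the middle eight tenths run from 22% to 32%: this step lies over the upper end of that span. These steps split at their median reaction energy, -41.7 kcal/mol: the more downhill half has its saddle points at a median of 24%, the other half at 28%: in this class the bonds have come less far at the saddle points of the more downhill steps; this step is of the less downhill half. Three classes, computed alike and ordered by their median reaction energies, each with that median and, behind it, the median of how far the bonds have come at its saddle points: this step's own class, 74 steps: -41.7 kcal/mol, 26%; 2,118 steps of the kind a Claisen-type [3,3]-sigmatropic rearrangement of an allyl vinyl or allyl aryl ether, sulfide or amine: -16.3 kcal/mol, 44%; 167 steps of the kind a [1,7]-sigmatropic hydrogen shift: -1.8 kcal/mol, 49%. In this step's class the bonds have come within 6 points of the class's median in eight of ten or more of the steps: so much to allow for on a next step of the class; less far the more downhill that next step is. Oxidised sulfur needs a larger basis than def2-SVP. This step's reaction energy is better taken from ωB97M-V/def2-TZVP, which on the same geometries gives -42.0 kcal/mol. At ωB97M-V/def2-TZVP the median reaction energy for this step's class would be about -52 kcal/mol in place of -41.7 kcal/mol.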